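`[CH2:7]=[NH+:4][CH2-:9].COC(C[C:1]#[CH:3])OC`

We begin with the ring of five atoms in which the bonds change: C7, N4, C9, C1 and C3, in that order around the ring, with C3 joining back onto C7. Here is the step on the board: `[CH2:7]=[NH+:4][CH2-:9].COC(C[C:1]#[CH:3])OC>>COC(C[C:1]1=[CH:3][CH2:7][NH:4][CH2:9]1)OC`. The step drawn here, read from left to right, is a 1,3-dipolar cycloaddition of an azomethine ylide to an alkyne.

Let us read the left side slowly. In the ylide, N4 stands between two carbons, bears a hydrogen and carries the formal positive charge. C7 is joined to N4 by a double bond. C9 is joined to N4 by a single bond and carries the formal negative charge. In the alkyne, C1 and C3 share the triple bond. C3 bears a hydrogen, and C1 bears the methylene that leads on to a carbon with two methoxy groups. That side chain reappears unchanged on the right, attached to C1 of the new ring.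

Now the bonds. Two bonds form, C7-C3 and C9-C1. Each joins an end of the ylide to an end of the alkyne, so a ring closes. C7-N4 drops to a single bond. C3-C1 is drawn triple on the left and double on the right. Both formal charges are gone on the right, and N4 is a neutral ring nitrogen there.

To walk the path, we need our conventions. What follows is electronic energy at B3LYP-D3(BJ)/def2-SVP in the gas phase, with each barrier counted from the complex of the two partners, wherever nothing else is named. Bond orders are Wiberg bond orders in the IAO basis and charges are IAO charges.

Our eyes stay on C7-C3 and C9-C1. 25% into the stretch of the path in which the bonds change, the electronic energy at B3LYP-D3(BJ)/def2-SVP in the gas phase stands at 3.5 kcal/mol above the complex of the two partners; C7-C3 is 2.53 Å long (bond order 0.20), C9-C1 is 2.53 Å long (0.18).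

Where does the transition state lie? The transition state comes at 26% of the stretch of the path in which the bonds change.

How high is that saddle point? The calculation gives a barrier of 3.5 kcal/mol above the complex of the two partners, in electronic energy at B3LYP-D3(BJ)/def2-SVP in the gas phase. Beside it stands a barrier of 4.4 kcal/mol above the complex of the two partners, in electronic energy at ωB97M-V/def2-TZVP//B3LYP-D3(BJ)/def2-SVP in the gas phase.

How far have the two forming bonds come at that point? The two forming bonds have made 18% of their change in bond order at the transition state, on average: by that measure (under 40% early, over 60% late) it is early; where it lies on the way, in per cent of the stretch, is another measure.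

Which of C7-C3 and C9-C1 has come further there? At the transition state, C7-C3 and C9-C1 are about equally far along.

Do these two bonds change together or one after the other? Along the path C7-C3 and C9-C1 change together. The path has a single stage.

Next we return to the pairs C7 and C3, C9 and C1. 76% into the stretch of the path in which the bonds change, the electronic energy at B3LYP-D3(BJ)/def2-SVP in the gas phase stands at 33.8 kcal/mol below the complex of the two partners; C7-C3 is 1.90 Å long (bond order 0.82), C9-C1 is 1.90 Å long (0.80).

The point at 76% of that stretch is not the path's end: its energy stands 46.3 kcal/mol above the minimum at the product end of the path. For the step as a whole we have a reaction energy of -80.1 kcal/mol between the minima at the two ends of the path, in electronic energy at B3LYP-D3(BJ)/def2-SVP in the gas phase.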